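Two bonds have to be made in `C[C:5]([CH:4]=[CH2:3])=[CH2:8].c1coc(C[CH:7]=[O:2])c1>>C[C:5]1=[CH:4][CH2:3][O:2][C@@H:7](Cc2ccco2)[CH2:8]1`: C8-C7 forms and C3-O2 forms. No bond breaks outright. C7-O2 drops to a single bond, C4-C3 drops to a single bond, C8-C5 drops to a single bond, and C5-C4 rises to a double bond. As drawn, from left to right, this step is a hetero-Diels-Alder reaction of a diene with a heterodienophile.

What do the two molecules bring? The diene `[CH2:3]=[CH:4][C:5](=[CH2:8])C` offers C3 and C8 at its ends, with a methyl group on C5. The heterodienophile `[O:2]=[CH:7]Cc1ccco1` offers C7 and O2, and C7 carries a methylene group that links it to a five-membered ring with one oxygen. The product `C[C:5]1=[CH:4][CH2:3][O:2][C@@H:7](Cc2ccco2)[CH2:8]1` holds a new six-membered ring of C5, C4, C3, O2, C7 and C8.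

What lies between them? The saddle point of this step and the minima on both sides were optimised at B3LYP-D3(BJ)/def2-SVP. At the saddle point the reacting atoms form a ring of six atoms, and its shape is exo. How high does that structure stand, and how far does the number differ from level to level on the same structures?

What follows is electronic energy at B3LYP-D3(BJ)/def2-SVP in the gas phase, with each barrier counted from the separated molecules, wherever nothing else is named. The optimised saddle point carries a barrier of 18.5 kcal/mol in electronic energy above the separated molecules at B3LYP-D3(BJ)/def2-SVP in the gas phase.

Every other level is a single point on those structures. The first of them gives a barrier of 27.0 kcal/mol in electronic energy above the separated molecules at B3LYP/def2-SVP//B3LYP-D3(BJ)/def2-SVP in the gas phase. The second yields a barrier of 16.6 kcal/mol in electronic energy above the separated molecules at PBE0-D3(BJ)/def2-SVP//B3LYP-D3(BJ)/def2-SVP in the gas phase. The third brings a barrier of 21.6 kcal/mol in electronic energy above the separated molecules at ωB97X-D/def2-SVP//B3LYP-D3(BJ)/def2-SVP in the gas phase.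

And the other end of the path, the product against the separated molecules? The optimised minima give a reaction energy that comes to -29.1 kcal/mol in electronic energy between the separate, relaxed molecules of the two sides at B3LYP-D3(BJ)/def2-SVP in the gas phase. The first single point brings a reaction energy that comes to -23.1 kcal/mol in electronic energy between the separate, relaxed molecules of the two sides at B3LYP/def2-SVP//B3LYP-D3(BJ)/def2-SVP in the gas phase. The second has a reaction energy that comes to -37.8 kcal/mol in electronic energy between the separate, relaxed molecules of the two sides at PBE0-D3(BJ)/def2-SVP//B3LYP-D3(BJ)/def2-SVP in the gas phase. The third has a reaction energy that comes to -34.9 kcal/mol in electronic energy between the separate, relaxed molecules of the two sides at ωB97X-D/def2-SVP//B3LYP-D3(BJ)/def2-SVP in the gas phase.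

What does each shift in the barrier come to against the level of the geometry, taken in that same order? For the first single point, at B3LYP-D3(BJ)/def2-SVP, in electronic energy, the D3(BJ) dispersion term lowers the barrier, counted from the separated molecules, by 8.5 kcal/mol. For the second, with B3LYP-D3(BJ)/def2-SVP as the reference, PBE0-D3(BJ)/def2-SVP//B3LYP-D3(BJ)/def2-SVP gives a barrier, counted from the separated molecules, that is 1.9 kcal/mol lower, in electronic energy in the gas phase. For the third, with B3LYP-D3(BJ)/def2-SVP as the reference, ωB97X-D/def2-SVP//B3LYP-D3(BJ)/def2-SVP gives a barrier, counted from the separated molecules, that is 3.1 kcal/mol higher, in electronic energy in the gas phase.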